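Notes to self on one step: `N1CCC2(C[C@](S(=O)(=O)c3ccc(cc3)Oc3ccc(OC(F)(F)F)cc3)(CC2)[C:8]([O-:9])=O)CC1.[CH2:1](C=C)[Br:4]>>C([CH2:1][O:9][C:8](=O)[C@@]1(S(c2ccc(Oc3ccc(cc3)OC(F)(F)F)cc2)(=O)=O)CCC2(CCNCC2)C1)=C.[Br-:4]`.

On seeing these structures the forecaster thought that O9 should attack C1 from the back and drive bromide out. The forecaster reasoned that the vinyl group beside C1 would help, since its pi system should overlap with the partly empty orbital at C1. That should bring the barrier below that of a simple saturated primary bromide. Against this, the forecaster judged the carboxylate a modest nucleophile. Its charge was thought to be shared over two oxygens and damped by the sulfonyl group. The forecaster assumed that the quaternary carbon would get in the way very little, because the carboxylate should project outward. The anion would also have to give up favourable contacts to reach the transition state. The forecaster inferred a figure for the barrier from these opposing pulls.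

On the geometry, the forecaster reasoned that the step should be clearly exothermic, since bromide should hold negative charge better than a carboxylate. A strong ester bond should form as well. The forecaster inferred a somewhat early transition state from this. It reasoned that C1-Br4 should be stretched from its reactant length and that O9-C1 should stay long.

Back to the drawing. The carboxylate group and the sulfonyl group share one carbon of a five-membered ring, and a spiro carbon joins that ring to a six-membered ring with the amine nitrogen. O9-C1 forms and C1-Br4 breaks.

The step is an SN2 attack on an alkyl halide by a carboxylate.

Both geometries and energies were obtained with the neural network potential OrbMol v2.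

For the energies, the measure is gas-phase electronic energy, from the two partners' complex, where nothing else is named.

The computation shows a barrier of 15.0 kcal/mol. The path was traced from a single starting conformer.

The blind guess of 13.0 kcal/mol for the barrier proved 2.0 kcal/mol too low.

Now the saddle point itself. Charges and Wiberg bond orders are from GFN2-xTB.

The angle at the reacting carbon comes out as O9-C1-Br4 at 164° at the saddle. Bond orders come in as an O9-C1 bond order of 0.26 at the saddle, a C1-Br4 bond order of 0.50 and a C8-O9 bond order of 1.40. On the two partners, the substrate has given up charge at the saddle point, and the allyl bromide has taken up charge at the saddle point.

For the bond to bromine, the optimised structures have C1-Br4 of length 1.97 Å at the reactant end and a C1-Br4 distance of 2.47 Å at the transition state.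

The guess of 2.33 Å for C1-Br4 lay 0.14 Å too short.

On the oxygen side, the computed geometries show an O9-C1 separation of 1.46 Å at the end of the path and an O9-C1 distance of 2.08 Å in the transition structure.

The forecast of 2.03 Å for O9-C1 proved 0.05 Å too short. The potential approximates ωB97M-V with def2-TZVPD.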